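`CCS[C@H]1C[C@H:7]2[CH:4]=[CH:3][C@@H:9]1[C:8](=O)[O:5]2`

C9-C8 and C7-O5 are the two bonds that break in `CCS[C@H]1C[C@H:7]2[CH:4]=[CH:3][C@@H:9]1[C:8](=O)[O:5]2>>O=[C:8]=[O:5].CCS[C@H]1C[CH:7]=[CH:4][CH:3]=[CH:9]1`, and no bond forms between atoms unbonded in the reactant. The step drawn here, read from left to right, is a retro-Diels-Alder loss of carbon dioxide from the bicyclic adduct of a 2-pyrone and an alkene. The reactant is a bicycle with bridgeheads C7 and C9, each carrying one hydrogen. Three two-atom bridges join them. One is the alkene pair C4 and C3, with C4 on C7 and C3 on C9. One is the carbonyl carbon C8, bonded to C9, and the ring oxygen O5, bonded to C7. The third runs from C9 through a carbon bearing the ethylthio group, then a methylene, to C7. Breaking the two bonds sends C8 and O5 off, with the carbonyl oxygen, as carbon dioxide, and O5-C8 rises to a double bond. In the remaining six-membered carbocycle, C4-C7 rises to a double bond, C9-C3 rises to a double bond, and C3-C4 drops to a single bond. That ring is the cyclohexadiene product, its ethylthio carbon next to C9 and its methylene next to C7. The geometries are those optimised in the gas phase, and a solvent model enters by single-point energies on them; every barrier here is an electronic energy at B3LYP-D3(BJ)/def2-SVP; as its zero a barrier has the reactant at its lowest located minimum. The barrier of this step is 30.4 kcal/mol in the gas phase, 29.2 kcal/mol in a conductor-like polarizable continuum model of toluene; the shift with the change of medium is -1.2 kcal/mol. Looking at all 400 counted steps of this class, the barrier shifts by a median of -0.9 kcal/mol, in eight of ten steps by -1.2 kcal/mol to -0.3 kcal/mol; this step belongs to those counted and lies at the lower edge of that span. For a further step that belongs to this class, the class's rule gives that step's barrier in the conductor-like model of toluene as the one in the gas phase less 0.9 kcal/mol; the margin on that is 0.6 kcal/mol (so far does the span reach from its median); the margin takes up the spread of the shift: how near a continuum model comes to a real solvent is another matter; the margin of this class is larger than half of its median shift (0.6 kcal/mol against 0.9 kcal/mol): in eight of ten counted steps the barrier shifts the same way, by -1.2 kcal/mol at one end and -0.3 kcal/mol at the other. With this step's own numbers the rule reads 30.4 kcal/mol less 0.9 kcal/mol, or 29.5 kcal/mol; the barrier computed in the conductor-like model of toluene is 29.2 kcal/mol, and that leaves 0.3 kcal/mol, inside the margin; the barrier in the gas phase, left as it is, lies 1.2 kcal/mol from the value computed in the conductor-like model of toluene. On the same geometries the more reliable ωB97M-V/def2-TZVP gives this step a gas-phase barrier of 38.2 kcal/mol.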